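`CC(=O)/[C:4](C)=[S+:6]/[O-:8].FC[C:1]#[CH:3]`

Five atoms make up the ring in which the bonds change, C4, S6, O8, C1 and C3, in the step drawn as `CC(=O)/[C:4](C)=[S+:6]/[O-:8].FC[C:1]#[CH:3]>>CC(=O)[C@@:4]1(C)[S:6][O:8][C:1](CF)=[CH:3]1`. As drawn, from left to right, this step is a 1,3-dipolar cycloaddition of a sulfine (a thiocarbonyl oxide) to an alkyne. This sulfine has two forms, and this step starts from the one with the larger group on carbon across from the oxygen; its barrier and reaction energy count from that form alone. Partner A is `CC(=O)/[C:4](C)=[S+:6]/[O-:8]`, which bears C4, S6 and O8, and partner B is `[CH:3]#[C:1]CF`, which bears C1 and C3.

What does the drawing itself settle? Two bonds form, C4-C3 and O8-C1, and they close the ring. C4-S6 is double in partner A and single in the product, and C3-C1 is triple in partner B and double in the product. S6 carries a formal positive charge and O8 a formal negative charge in partner A, both atoms are neutral in the product, and S6-O8 is drawn single at both ends. C4 bears a methyl group and an acetyl group, C1 a fluoromethyl group, and C3 a hydrogen.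

The drawing leaves the rest open. How long are the new bonds at the saddle point? How far has each come, and what happens to the bonds already there? Which partner gives electrons? How high is the barrier, and where does the step end?

The optimised saddle point has 2.15 Å for C4-C3 and 2.19 Å for O8-C1 at the transition state. The product has C4-C3 measuring 1.51 Å at the product end of the path and O8-C1 measuring 1.36 Å. A length needs a yardstick before it can speak of progress, and bond order supplies one. By bond order is meant the Wiberg bond order in the IAO basis, by charge the IAO charge, at B3LYP-D3(BJ)/def2-SVP. On that scale, C4-C3 has covered 37% of the way to its product bond order at the transition state, and O8-C1 has covered 26% of the way to its product bond order. The calculation also finds a synchronicity of 0.83 at the transition state. The bonds already in place show a C4-S6 bond order of 1.25 at the transition state, a C3-C1 bond order of 2.45 and an S6-O8 bond order of 1.16.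

Where does this saddle point lie between the two ends, and how many stages does the path have? The transition state is early, and the path has a single stage.

Now the electrons: which way do they go? The gap from the HOMO of partner B to the LUMO of partner A at B3LYP-D3(BJ)/def2-SVP, 4.6 eV, is smaller than the gap from the HOMO of partner A to the LUMO of partner B at B3LYP-D3(BJ)/def2-SVP, 7.4 eV. Partner B has given up 0.06 e of charge at the transition state.

Only the energies remain. Energies are given in electronic energy at ωB97M-V/def2-TZVP//B3LYP-D3(BJ)/def2-SVP in the gas phase and a barrier is counted from the separated molecules, unless something else is named. How high is the climb? The calculation gives a barrier of 21.6 kcal/mol in electronic energy above the separated molecules at ωB97M-V/def2-TZVP//B3LYP-D3(BJ)/def2-SVP in the gas phase. And the end of the step? It comes out at a -51.9 kcal/mol reaction energy in electronic energy between the separate, relaxed molecules of the two sides at ωB97M-V/def2-TZVP//B3LYP-D3(BJ)/def2-SVP in the gas phase.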